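Start with the drawing: `FC(F)(F)[C:3]([CH:5]=[CH2:7])=[CH2:1].C[C:9](C)=[CH:2]C(=O)C(F)(F)F>>C[C:9]1(C)[CH2:1][C:3](C(F)(F)F)=[CH:5][CH2:7][C@H:2]1C(=O)C(F)(F)F`. In the diene, the four carbons run C1, C3, C5, C7, with a double bond between C1 and C3 and another between C5 and C7. C3 carries the trifluoromethyl group, C5 holds one hydrogen, and C1 and C7 are methylene ends. In the other molecule the double bond joins C2 and C9. C9 carries two methyl groups, while C2 carries one hydrogen and the trifluoroacetyl group. Across the arrow, C7-C2 and C1-C9 form, and these two new bonds close a six-membered ring of C9, C1, C3, C5, C7 and C2. C2-C9 drops to a single bond, as do C3-C1 and C7-C5, and C5-C3 rises to a double bond. In the product the ring still has the trifluoromethyl group on C3, the two methyl groups on C9 and the trifluoroacetyl group on C2.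

As drawn, from left to right, this step is a Diels-Alder reaction.

The saddle point and the minima on both sides were optimised at B3LYP-D3(BJ)/def2-SVP, in gas phase. At that saddle point the reacting atoms form a ring of six atoms, and its shape is endo, with the trifluoroacetyl carbonyl group s-cis to the C2-C9 double bond. Every other level in these notes is a single point on those geometries. Open for now: how high is the saddle point above the separated molecules, what reaction energy goes with it, and how far do these numbers differ from level to level?

In these notes, energies are given in electronic energy at B3LYP-D3(BJ)/def2-SVP in the gas phase and a barrier is counted from the separated molecules, unless something else is named. The geometry's own level comes first, and the calculation places the saddle point at an 11.8 kcal/mol barrier at B3LYP-D3(BJ)/def2-SVP in the gas phase, in electronic energy, above the separated molecules. For the whole step, the computed figure is a -43.2 kcal/mol reaction energy at B3LYP-D3(BJ)/def2-SVP in the gas phase, in electronic energy, between the separate, relaxed molecules of the two sides.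

Next in line is PBE0-D3(BJ)/def2-SVP, which shares its basis set with the geometry's own level. That single point yields a 10.4 kcal/mol barrier at PBE0-D3(BJ)/def2-SVP//B3LYP-D3(BJ)/def2-SVP in the gas phase, in electronic energy, above the separated molecules. For the whole step it yields a -53.1 kcal/mol reaction energy at PBE0-D3(BJ)/def2-SVP//B3LYP-D3(BJ)/def2-SVP in the gas phase, in electronic energy, between the separate, relaxed molecules of the two sides. With B3LYP-D3(BJ)/def2-SVP as the reference, PBE0-D3(BJ)/def2-SVP//B3LYP-D3(BJ)/def2-SVP gives a barrier, counted from the separated molecules, that is 1.4 kcal/mol lower, in electronic energy in the gas phase.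

The other basis set comes with two levels, M06-2X/def2-TZVP and then ωB97X-D/def2-TZVP. The saddle point now stands at an 18.8 kcal/mol barrier at M06-2X/def2-TZVP//B3LYP-D3(BJ)/def2-SVP in the gas phase, in electronic energy, above the separated molecules. The step as a whole comes out with a -42.9 kcal/mol reaction energy at M06-2X/def2-TZVP//B3LYP-D3(BJ)/def2-SVP in the gas phase, in electronic energy, between the separate, relaxed molecules of the two sides. With B3LYP-D3(BJ)/def2-SVP as the reference, M06-2X/def2-TZVP//B3LYP-D3(BJ)/def2-SVP gives a barrier, counted from the separated molecules, that is 7.0 kcal/mol higher, in electronic energy in the gas phase.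

The last single point places the saddle point at a 20.3 kcal/mol barrier at ωB97X-D/def2-TZVP//B3LYP-D3(BJ)/def2-SVP in the gas phase, in electronic energy, above the separated molecules. The whole step then carries a -44.4 kcal/mol reaction energy at ωB97X-D/def2-TZVP//B3LYP-D3(BJ)/def2-SVP in the gas phase, in electronic energy, between the separate, relaxed molecules of the two sides. With B3LYP-D3(BJ)/def2-SVP as the reference, ωB97X-D/def2-TZVP//B3LYP-D3(BJ)/def2-SVP gives a barrier, counted from the separated molecules, that is 8.5 kcal/mol higher, in electronic energy in the gas phase.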